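Question: how far along its path from reactant to product does the saddle point of this step lie, and where does that place the step among others of its class?

Answer: the groups at the reacting atoms can be read from the drawn reaction, `c1cc([C:9]#[N+:6][N-:5][CH:7]=[CH2:8])ccn1>>c1cc([C:9]2=[N:6][N:5]=[CH:7][CH2:8]2)ccn1`. C9 bears a pyridine ring, attached through the ring carbon para to the ring nitrogen, and this is the one group on the reacting atoms that is neither hydrogen nor part of the reacting chain. C8 is a methylene end with two hydrogens. C7 carries one hydrogen and stands between N5 and C8. N5 and N6 carry no hydrogen and no group of their own: N6 is joined to C9 and to N5, and N5 is joined to N6 and to C7. As drawn, N6 has a formal positive charge and N5 a formal negative charge, while the product carries no formal charges.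

As drawn, from left to right, this step is a 1,5-electrocyclisation of an N-vinyl nitrile imine.

The reactant, `[CH2:8]=[CH:7][N-:5][N+:6]#[C:9]c1ccncc1`, is an open chain of five heavy atoms running C9, N6, N5, C7, C8, with the pyridine ring hanging on C9. A triple bond is drawn between C9 and N6, and a double bond between C7 and C8. The two ends of the chain are C9 and C8, and these are the atoms that meet. The product, `[CH:7]1=[N:5][N:6]=[C:9](c2ccncc2)[CH2:8]1`, is a five-membered ring that holds C9, N6, N5, C7 and C8. C9-C8 forms, and this new bond closes the ring. C7-C8 drops to a single bond. N5-C7 rises to a double bond. C9-N6 drops from the triple bond of the reactant to a double bond. Of the bonds drawn in the reactant, none is lost, and no hydrogen moves: C8 keeps two and C7 keeps one. In the product, C8 is the ring methylene between C7 and C9, and C9 still bears the pyridine ring, which is drawn the same on both sides. The two carbon-nitrogen double bonds of the product ring are joined through the two ring nitrogens.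

A bond's progress is the share made of its change in Wiberg bond order from end to end of the path; the energies, electronic, in the gas phase, at B3LYP-D3(BJ)/def2-SVP, count from the minimum at the reactant end of the path.

This step's barrier is 18.5 kcal/mol and its reaction energy -37.6 kcal/mol.

The saddle point in numbers: C9-C8 2.39 Å (bond order 0.33).

The forming bond has come 28% of its way at the saddle point; the 104 steps of its class computed alike show a median of 26%, eight of ten between 25% and 28%: this step lies at the upper edge of that span, within a point of its end.

Of these steps the half with a reaction energy of -39.9 kcal/mol or under has its saddle points at a median of 26%, the other half at 27%: within a point of each other: in this class the two halves do not part; this step is of the less downhill half.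

Its class beside two others computed alike, in the order of their median reaction energies; each gives that median and the median of how far the bonds have come at the saddle points: this step's class, 104 steps: -39.9 kcal/mol, 26%; a 1,3-dipolar cycloaddition of a nitrile oxide to an alkene, 1,479 steps: -34.6 kcal/mol, 26%; a loss of dihydrogen from a five-membered ring (a 1,4-elimination across the ring), 160 steps: +9.0 kcal/mol, 46%.

On a next step of this step's class allow for 2 points to either side of the class's median: eight of ten or more of its steps lie within that. With the geometries unchanged, a better level, ωB97M-V/def2-TZVP, gives this step a reaction energy of -50.1 kcal/mol. ωB97M-V/def2-TZVP also gives this step a barrier of 14.2 kcal/mol, though there it is not clearly the better level. At ωB97M-V/def2-TZVP the median reaction energy for this step's class would be about -51 kcal/mol in place of -39.9 kcal/mol. At ωB97M-V/def2-TZVP the median reaction energy for the 1,3-dipolar cycloaddition of a nitrile oxide to an alkene would be about -45 kcal/mol in place of -34.6 kcal/mol.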